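On seeing the two structures, the forecaster thought of a nitrile oxide adding across a carbon-carbon double bond to close an isoxazoline ring. The drawn reaction is `CC[C:6]#[N+:5][O-:3].N#C/[CH:7]=[CH:4]/Cl>>CC[C:6]1=[N:5][O:3][C@@H:7](C#N)[C@@H:4]1Cl`. Partner A is `CC[C:6]#[N+:5][O-:3]`, which bears O3, N5 and C6, and partner B is `N#C/[CH:7]=[CH:4]/Cl`, which bears C4 and C7. In the drawing two bonds are new, C6-C4 and O3-C7, and no bond is lost.

Which of the two new bonds would be the tighter one at the saddle point? The forecaster reasoned that the cyano group and the chlorine would make the alkene electron-poor, so that the filled orbital of the dipole should meet the empty orbital of the alkene. It mistook the dipole's carbon for the more nucleophilic end, which in a nitrile oxide is the oxygen, and it judged the alkene carbon beta to the cyano group to be the more electrophilic site. The forming carbon-carbon bond was therefore expected to be shorter than the forming carbon-oxygen bond.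

How high would the barrier be? The forecaster argued that the intrinsic cost of such an addition should be low, but that locking two molecules into one ring-forming arrangement would carry an entropic penalty. Its guess for the free energy of activation should be read as built from these two parts.

Where on the path would the saddle point lie? The forecaster pictured forming bonds still long beside those of the product and a dipole only partly bent. It concluded that the transition state would be central.

Now the geometry. At the optimised saddle point the reacting atoms form a ring of five atoms, and the motion across it has a single imaginary frequency of 438i cm-1. The carbon-carbon contact comes with a C6-C4 distance of 2.11 Å at the transition state. On that distance, the forecast of 2.15 Å for C6-C4 was 0.04 Å too long, which counts as a hit.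

The oxygen end is next. The same structure has an O3-C7 distance of 2.32 Å. The forecast of 2.35 Å for O3-C7 was 0.03 Å too long, which counts as a hit. For scale, the ring once closed shows a C6-C4 distance of 1.51 Å at the product end of the path and an O3-C7 distance of 1.44 Å.

What do the frontier orbitals of the two molecules look like? In the calculation, the gap from the HOMO of partner A to the LUMO of partner B at B3LYP-D3(BJ)/def2-SVP, 4.8 eV, is smaller than the gap from the HOMO of partner B to the LUMO of partner A at B3LYP-D3(BJ)/def2-SVP, 8.3 eV. The charge that passes between the molecules needs a convention: charges are IAO charges and bond orders are Wiberg bond orders in the IAO basis, at B3LYP-D3(BJ)/def2-SVP. With that settled, partner A has given up 0.08 e of charge at the transition state.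

What does it cost to bend each molecule into the shape it has at the saddle point? A convention for the energies comes in here: what follows is free energy (harmonic, 1 M) at ωB97M-V/def2-TZVP on geometries from B3LYP-D3(BJ)/def2-SVP in the gas phase wherever nothing else is named, with each barrier counted from the complex of the two partners. Between the two molecules, the electronic distortion energy of partner A at B3LYP-D3(BJ)/def2-SVP in the gas phase, 18.3 kcal/mol, is larger than that of partner B, 7.3 kcal/mol.

What lies at the end of the path? The closed ring is reached with a reaction energy of -31.2 kcal/mol in free energy (harmonic, 1 M) between the minima at the two ends of the path at ωB97M-V/def2-TZVP//B3LYP-D3(BJ)/def2-SVP in the gas phase.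

How much does the choice of functional matter for the free energy of activation? On one and the same set of geometries, the barrier in free energy (harmonic, 1 M) above the complex of the two partners in the gas phase, always with the saddle point and the minima on both sides as optimised at B3LYP-D3(BJ)/def2-SVP, comes to 19.7 kcal/mol at B3LYP-D3(BJ)/def2-SVP, 22.2 kcal/mol at M06-2X/6-31G(d), 18.9 kcal/mol at PBE0-D3(BJ)/def2-SVP, 24.0 kcal/mol at ωB97X-D/def2-TZVP and 22.5 kcal/mol at ωB97M-V/def2-TZVP. As to the height of the climb, the blind forecast of 19.5 kcal/mol for the barrier in free energy (harmonic, 1 M) above the complex of the two partners at ωB97M-V/def2-TZVP//B3LYP-D3(BJ)/def2-SVP in the gas phase was 3.0 kcal/mol too low.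

How far have the bonds come at the saddle point? By bond order, C6-C4 has made 36% of its change in bond order at the transition state, and O3-C7 has made 23% of its change in bond order. For the pair, the two forming bonds have made 30% of their change in bond order on average. The computed path adds that along the path the bonds change in one stage, with a synchronicity of 0.77 at the transition state. That leaves the position of the saddle point: the blind forecast that the transition state would be central does not hold: this is an early transition state.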